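Start with the bonds that have to be made and broken, and read them off the labels of the step as drawn: `O=[C:4]1[CH2:7]/[C:2](=C/Cc2ccccc2)[O:8]1>>O=[C:4]=[CH2:7].C(Cc1ccccc1)=[C:2]=[O:8]`. As drawn, from left to right, this step is a [2+2] cycloreversion of a 4-alkylidene beta-lactone to two ketenes. What breaks? C7-C2 breaks and C4-O8 breaks, and these two bonds share no atom. What is made? You will find no pair of atoms bonded on the right that stood apart on the left. C7-C4 rises to a double bond, and O8-C2 rises to a double bond.

Now the molecules. On the left you have one molecule, `O=[C:4]1[CH2:7]/[C:2](=C/Cc2ccccc2)[O:8]1`, with a four-membered ring of C4, C7, C2 and O8. What sits on those ring atoms? C4 carries a carbonyl oxygen outside the ring. C7 is a methylene carbon with two hydrogens. C2 carries a double bond outside the ring to a carbon with one hydrogen and a benzyl group. O8 has C4 and C2 as its two neighbours. On the right you have two molecules. One of them, `[CH2:7]=[C:4]=O`, is the parent ketene: C4 holds its carbonyl oxygen and a double bond to C7, which ends in two hydrogens. The other, `[O:8]=[C:2]=CCc1ccccc1`, is a ketene with O8 doubly bonded to C2, and C2 doubly bonded to the carbon with the benzyl group.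

The comparison is of electronic energies in the gas phase; the geometries come from B3LYP-D3(BJ)/def2-SVP and stay the same at both levels; by reaction energy is meant the difference between the separate, relaxed molecules of the two sides. The reaction energy of this step is 26.1 kcal/mol at B3LYP/def2-SVP, 29.6 kcal/mol at B3LYP-D3(BJ)/def2-SVP, a shift of +3.5 kcal/mol. Over 54 counted steps of this class, the median shift is +3.9 kcal/mol, with eight of ten between +3.2 kcal/mol and +5.5 kcal/mol; this step is among those counted and lies inside that span. As to a further step of the class, add 3.9 kcal/mol to its reaction energy at B3LYP/def2-SVP to estimate the one at B3LYP-D3(BJ)/def2-SVP; the margin is 1.6 kcal/mol, that span's farthest reach from its median; what the margin covers is the shift's spread among the counted steps, not the error of either level. This step by the rule: 26.1 kcal/mol plus 3.9 kcal/mol comes to 30.0 kcal/mol; at B3LYP-D3(BJ)/def2-SVP the calculation gives 29.6 kcal/mol; 0.4 kcal/mol apart, inside the margin.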